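Student: How close does a forecast made from the drawings alone come to the calculated transition state of this rearrangement?

Let us begin with what the forecaster could see, and what not. It had the reactant `C=[C:5](N)[CH:9]([OH:7])[C:6](C)=[CH2:1]` and the product `C=[C:5](N)[C:6](C)([CH3:1])[CH:9]=[O:7]`, the bonds that change, the method and the medium. It saw no energy, no length and no bond order from the calculation. The drawings themselves say a good deal. O7 carries H7 and sits on C9. C9 is bonded to C5, the carbon that bears the amino group and a methylene end, and also to C6, which bears a methyl group and the double bond to C1. In the product the former H7 stands on C1, which has become a methyl group. C5 is now attached to C6, and C9 has become an aldehyde carbon. Hence C1-H7 forms and C5-C6 forms, while O7-H7 breaks and C9-C5 breaks. C9-O7 rises to a double bond and C6-C1 drops to a single bond. The reacting atoms form a ring of six atoms at the transition state.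

From these facts the forecaster reasoned toward its guesses. The forecaster pictured all changes happening in one cyclic event. It reasoned that the amino group would let C5 carry negative character as it detached (probably a mistake, since that group is chiefly a π donor, with only a weak inductive pull), and that the oxygen lone pair would steady positive character on C9. The forecaster thought that the methyl group on C6 would steady the positive character arising there as C1 took up the hydrogen. The forecaster argued that this polarisation should bring the barrier down relative to a plain hydrocarbon case, but that breaking a carbon-carbon single bond while moving a hydrogen from oxygen to carbon would remain costly. The forecaster assumed that the hydrogen would be found roughly midway between O7 and C1, so that C1-H7 should be somewhat beyond a normal bond length. It reasoned that C9-C5 would have to be clearly stretched before C5 could bind to C6. The forecaster judged that the geometry would be balanced between the two ends, and it concluded that the transition state should be called central.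

Now to the calculation, starting with the hydrogen. The reactant minimum shows an O7-H7 distance of 0.97 Å at the reactant end of the path. At the saddle point the optimised structure has an O7-H7 distance of 1.62 Å at the transition state and a C1-H7 distance of 1.21 Å. The hydrogen thus lies further toward C1 than the roughly midway position that the forecaster assumed. The forecast of 1.35 Å for C1-H7 was 0.14 Å too long, which counts as a hit.

Next comes the carbon skeleton. The bond that holds the migrating group starts with a C9-C5 distance of 1.53 Å at the reactant end of the path. In the saddle-point geometry one finds a C9-C5 distance of 1.58 Å at the transition state and a C5-C6 distance of 2.37 Å. On the bond being given up, the forecast of 2.15 Å for C9-C5 was 0.57 Å too long.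

How far has each bond come? A word on terms is needed here: by bond order is meant the Wiberg bond order in the IAO basis, by charge the IAO charge, at B3LYP-D3(BJ)/def2-SVP. For the hydrogen transfer, O7-H7 stands at 75% of its change in bond order at the transition state, and C1-H7 stands at 68% of its change in bond order. For the two carbon-carbon bonds, C9-C5 stands at 13% of its change in bond order, and C5-C6 stands at 10% of its change in bond order. As for the course of events, the path runs in two stages through a single transition state, with no minimum between them. In sequence, along the path C1-H7 changes before C9-C5, and along the path C5-C6 lags behind O7-H7. Averaged over the set, the four forming and breaking bonds have made 42% of their change in bond order on average at the transition state. Regarding the place of the saddle point between the two ends, the blind forecast that the transition state would be central holds: this is a central transition state.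

What remains is the height of the climb. The convention is this: barriers are counted from the minimum at the reactant end of the path; unless something else is named they are given in electronic energy, in the gas phase, at ωB97M-V/def2-TZVP//B3LYP-D3(BJ)/def2-SVP. The reaction as a whole comes with a reaction energy of -11.2 kcal/mol in electronic energy between the minima at the two ends of the path at ωB97M-V/def2-TZVP//B3LYP-D3(BJ)/def2-SVP in the gas phase. The calculation finds a barrier of 62.7 kcal/mol in electronic energy above the minimum at the reactant end of the path at ωB97M-V/def2-TZVP//B3LYP-D3(BJ)/def2-SVP in the gas phase. The blind forecast of 44.0 kcal/mol for the barrier in electronic energy above the minimum at the reactant end of the path at ωB97M-V/def2-TZVP//B3LYP-D3(BJ)/def2-SVP in the gas phase was 18.7 kcal/mol too low.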